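Look at `C=[C:5](C[CH:3]=[C:7]=N)[O:6]C` and ask yourself what strikes the eye. The forecaster thought at once of the methoxy oxygen reaching for the central carbon of the cumulated unit. It reasoned that heteroatom nucleophiles should add readily to such a carbon. The forecaster pictured electron density then flowing onto the neighbouring carbon, which would become nucleophilic toward the carbon that gives up its oxygen. In the forecaster's view, ring closure and oxygen departure should reinforce each other. The exocyclic methylene group was mistakenly thought to steady the positive character that would develop at the carbon being vacated (that carbon is vinylic, and its own π bond cannot spread such a charge), and the nitrogen was expected to take up negative character.

What did the forecaster make of the cost? It reasoned that a strong carbon-oxygen single bond would have to be given up and a three-membered ring built, so the barrier should be high. The forecaster judged the oxygen transfer to be the easy part, so it expected the departing carbon-oxygen bond to be clearly stretched and the new carbon-carbon bond to be still long. The forecaster assumed a reaction energy close to nil or mildly unfavourable, and it concluded that a saddle point with making and breaking both incomplete should lie in the middle of the path.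

Before any number, read the drawing with me. The product is `[H]/N=[C:7](\[O:6]C)[CH:3]1C[C:5]1=C`. C5-C3 forms, and that closes the three-membered ring of the product. O6-C7 forms, and C5-O6 breaks, so the methoxy group moves from one carbon to another. At the transition state the reacting atoms C5, O6, C7 and C3 form a ring of four atoms. On the course of the path, the path has a single stage.

Now to the geometry of the saddle point. Where does the ring-closing bond stand? The optimised structure has C5-C3 at 2.07 Å at the transition state, on its way to C5-C3 at 1.48 Å at the product end of the path. The blind forecast of 2.10 Å for C5-C3 at the transition state came out 0.03 Å too long, which counts as a hit. And the bond that the oxygen leaves? It starts as C5-O6 at 1.36 Å at the reactant end of the path, and the saddle point shows C5-O6 at 1.88 Å at the transition state. On this second length, the forecast of 1.95 Å for C5-O6 came out 0.07 Å too long, which counts as a hit. For the oxygen's two partners, O6-C7 at the transition state, 1.47 Å, is shorter than C5-O6, 1.88 Å. The mode that carries the molecule over the top has a single imaginary frequency of 532i cm-1, and of the stretching of the three forming and breaking bonds in the imaginary mode, C5-O6 makes up 72%.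

How high is the climb? You need a convention before you hear an energy: what follows is electronic energy at M06-2X/def2-TZVP on geometries from B3LYP-D3(BJ)/def2-SVP in the gas phase wherever nothing else is named, with each barrier counted from the minimum at the reactant end of the path. The two ends of the path are separated by a reaction energy in electronic energy between the minima at the two ends of the path at M06-2X/def2-TZVP//B3LYP-D3(BJ)/def2-SVP in the gas phase that comes to -3.9 kcal/mol. At this level the reaction energy is more favourable than the forecaster assumed. With another functional on the same structures you meet a barrier in electronic energy above the minimum at the reactant end of the path at ωB97M-V/def2-TZVP//B3LYP-D3(BJ)/def2-SVP in the gas phase that comes to 66.9 kcal/mol. Then comes a barrier in electronic energy above the minimum at the reactant end of the path at M06-2X/def2-TZVP//B3LYP-D3(BJ)/def2-SVP in the gas phase that comes to 68.7 kcal/mol. As to that height, the blind forecast of 38.0 kcal/mol for the barrier in electronic energy above the minimum at the reactant end of the path at M06-2X/def2-TZVP//B3LYP-D3(BJ)/def2-SVP in the gas phase came out 30.7 kcal/mol too low.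

How far have the bonds come when the top is reached? A word on terms: by bond order is meant the Wiberg bond order in the IAO basis, by charge the IAO charge, at B3LYP-D3(BJ)/def2-SVP. In the calculation, C5-C3 has made 40% of its change in bond order at the transition state, while C5-O6 has made 64% of its change in bond order. For the new bond to oxygen, O6-C7 has made 77% of its change in bond order. Over all of them, the three forming and breaking bonds have made 60% of their change in bond order on average. That brings you to the place of the saddle point on the path, where the blind forecast that the transition state would be central does not hold: this is a late transition state.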